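`C/[N:2]=[N+:8](\C)[N-:1]c1c(F)c(F)c(F)c(F)c1F.C[C:9]#[CH:3]>>C[N:2]1[N:8](C)[N:1](c2c(F)c(F)c(F)c(F)c2F)[CH:3]=[C:9]1C`

`C/[N:2]=[N+:8](\C)[N-:1]c1c(F)c(F)c(F)c(F)c1F.FC(F)(F)[C:9]#[CH:3]>>C[N:2]1[N:8](C)[N:1](c2c(F)c(F)c(F)c(F)c2F)[CH:3]=[C:9]1C(F)(F)F`

The two reactions drawn here belong to one class: read from left to right, each is a 1,3-dipolar cycloaddition of an azimine to an alkyne.

The azimine is the same in both reactions: a chain of three nitrogen atoms, N2, N8 and N1, in which N2 and the central N8 each carry a methyl group and N1 carries a pentafluorophenyl ring. As drawn, N2 is doubly bonded to N8, N8 bears a positive formal charge and N1 a negative one. The partner in each reaction is a terminal alkyne, with a hydrogen on C3 and a substituent on C9. In the methyl member and the trifluoromethyl member alike, two bonds form, N2-C9 and N1-C3, and these join the two ends of the nitrogen chain to the two alkyne carbons. No bond breaks. N2-N8 drops to a single bond, and the triple bond C9-C3 becomes a double bond. The one group that differs stands on C9: a methyl group in the methyl member, a trifluoromethyl group in the trifluoromethyl member. It sits directly on a reacting atom: C9 is one end of the new bond N2-C9. Each product is a neutral ring of five atoms, N2, N8, N1, C3 and C9, with three nitrogens in a row and a double bond between the two carbons. The varied group remains on C9, beside N2.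

The energies in both media rest on the geometries optimised in the gas phase; the kind of energy and the level stay the same throughout: electronic energy, at B3LYP-D3(BJ)/def2-SVP; two barriers that lie 1.0 kcal/mol or less apart count as too close to call; either member's barrier starts from the separated molecules. In the gas phase the calculation gives 12.1 kcal/mol for the methyl member and 5.1 kcal/mol for the trifluoromethyl member; between the two lies a gap of 7.0 kcal/mol, the trifluoromethyl member being the lower. In a conductor-like polarizable continuum model of toluene one finds a barrier of 14.4 kcal/mol for the methyl member and of 7.3 kcal/mol for the trifluoromethyl member: the trifluoromethyl member has the lower one, by 7.1 kcal/mol. The barriers move by +2.3 kcal/mol for the methyl member and by +2.2 kcal/mol for the trifluoromethyl member between the gas phase and the conductor-like model of toluene; with its sign, as the trifluoromethyl member's barrier less the methyl member's, the gap reads -7.0 kcal/mol and then -7.1 kcal/mol: a move of 0.1 kcal/mol. With 532 pairs of 359 reactions of this class counted, by size, the median move is 2.0 kcal/mol for a barrier and 0.6 kcal/mol for a gap, and eight gaps of ten move by 1.2 kcal/mol or less; counted over the 355 pairs whose gap is called in the gas phase: the same order in the conductor-like model of toluene in 325, the other order in 2, too close to call in 28; this pair is one of those counted. Should a further pair of this class come up, take the gap in the gas phase as the estimate of the gap in the conductor-like model of toluene, usually to within 1.2 kcal/mol; against a gap's 0.6 kcal/mol, a barrier's own median move is 2.0 kcal/mol: twice as much or more; what is counted is how the change of medium carries through a pair, not the error of the continuum model. For this pair the gap's move is 0.1 kcal/mol: within the 1.2 kcal/mol of eight in ten; the pair's order holds: the trifluoromethyl member has the lower barrier in the gas phase and in the conductor-like model of toluene.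

How often such an estimate holds was counted on some computed cases of the class; for further cases it may hold less often.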